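A: Take this step: `[cH:8]1[c:1](cc2c(OC(C[C@H]2NC(=S)Nc2ccc(cc2)Cl)(C)C)[cH:6]1)NC(OC(C)C)=O.[CH3:5]>>C12[C@@H](CC(C)(OC=1[CH:6][C@@H:8]([CH3:5])[C:1](=C2)NC(OC(C)C)=O)C)NC(Nc1ccc(Cl)cc1)=S`. The forecaster reasoned that the ring would give up its aromatic stabilisation, and that this loss would create a barrier for an otherwise favourable bond formation.

B: The change drawn is an addition of a small carbon radical to a ring carbon of a six-membered aromatic ring. In the drawing, C8 carries a hydrogen and is bonded to C1 and C6. C8-C5 forms, and C1-C8 and C8-C6 drop to single bonds. Where would the unpaired electron go?

A: The forecaster reasoned that it would spread over C1, C6 and the ring carbon para to C8. It expected the nitrogen on C1 to stabilise the developing radical through its lone pair. The carbonyl group should reduce this donation somewhat. The alkyl branch at the para carbon should add a little further stabilisation.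

B: And the ring oxygen?

A: The forecaster judged it poorly placed to help directly. It reasoned that the oxygen would make the ring more electron rich, which should suit the methyl radical only modestly.

B: Did it count the thiourea arm?

A: The forecaster thought that arm remote from the reaction centre, and it judged polar effects to be small.

B: What barrier would come from all this?

A: The forecaster reasoned from addition to an unsubstituted ring. It expected the nitrogen substituent and the larger polarisable system to lower that barrier a little. It assumed that the hydrogen at C8 and the neighbouring carbamate would add little cost.

B: And the forming bond?

A: The forecaster judged the step clearly exothermic and expected an early transition state with a long forming bond.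

B: Now the calculation. What stands behind its numbers?

A: The source of both energies and geometries is a neural network potential, OrbMol v2. Numbers mean gas-phase electronic energy, measured from the isolated molecules.

B: How large is the barrier?

A: The calculation gives a barrier of 7.6 kcal/mol. The blind forecast of 7.0 kcal/mol for the barrier lies 0.6 kcal/mol under the calculated value. The path was followed from a single initial conformer.

B: And the energy of the whole step?

A: The two sides differ by a reaction energy of -18.6 kcal/mol, between the isolated, relaxed molecules of the two sides.

B: What do the ring bonds around C8 look like?

A: The reactant has C8-C6 of length 1.38 Å at the start of the path and a C1-C8 distance of 1.39 Å at the start of the path. The saddle point shows C8-C6 measuring 1.40 Å in the transition structure and a C1-C8 distance of 1.42 Å at the saddle. The product has a C8-C6 separation of 1.50 Å at the path's product end and a C1-C8 distance of 1.50 Å at the path's product end.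

B: And the new bond?

A: The product has C8-C5 measuring 1.54 Å at the path's end. The optimised saddle point has a C8-C5 distance of 2.19 Å at the saddle. The guess of 2.27 Å for C8-C5 is 0.08 Å longer than the calculated value. The potential mimics ωB97M-V in def2-TZVPD. The energy of the separated reactants was raised by four tenths of a kcal/mol, to agree with DFT on like steps.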